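In `[BH3-:9][NH3+:5].COC(OC)/[CH:7]=[N:8]/C>>[BH2:9][NH2:5].COC(OC)[CH2:7][NH:8]C`, the bonds H5-N8 and H9-C7 have to be made and the bonds H5-N5 and B9-H9 have to be broken. As drawn, from left to right, this step is a transfer of two hydrogens from an amine borane to an imine. The amine borane `[BH3-:9][NH3+:5]` consists of boron B9 and nitrogen N5, joined by the single bond B9-N5. B9 bears three hydrogens, H9 among them, and carries a formal negative charge as drawn. N5 also bears three hydrogens, H5 among them, and carries a formal positive charge as drawn. The imine `C/[N:8]=[CH:7]/C(OC)OC` has the double bond C7-N8. C7 bears one hydrogen and a saturated carbon, which in turn carries two methoxy groups and one hydrogen. N8 bears a methyl group and no hydrogen. The two hydrogens that change partners therefore start on neighbouring atoms of one molecule and end on neighbouring atoms of the other: the hydrogen on nitrogen N5 goes to nitrogen N8, and the hydrogen on boron B9 goes to carbon C7. C7-N8 drops to a single bond. In the product `C[NH:8][CH2:7]C(OC)OC`, a secondary amine, N8 now bears the former H5 beside its methyl group, and C7 now bears two hydrogens. In the product `[BH2:9][NH2:5]`, B9 and N5 each bear two hydrogens, and neither atom carries a formal charge. No ring is drawn in any of the four species. Geometries from B3LYP-D3(BJ)/def2-SVP; on them electronic energies in the gas phase, barriers from the separated molecules. At M06-2X/def2-TZVP this step's barrier is 9.4 kcal/mol, at ωB97M-V/def2-TZVP 12.0 kcal/mol: a move by +2.6 kcal/mol. Its class, 52 steps computed alike, has a median of +1.5 kcal/mol for that change, with eight of ten from +0.8 kcal/mol to +2.1 kcal/mol: this step lies over the upper end of that span. For a next step of this class computed alike: add the class's median to the barrier at M06-2X/def2-TZVP and allow for 0.7 kcal/mol: in eight of ten or more of these steps the sum lay that near the barrier at ωB97M-V/def2-TZVP. On this step itself 9.4 kcal/mol with the median added gives 10.9 kcal/mol, 1.1 kcal/mol from the 12.0 kcal/mol at ωB97M-V/def2-TZVP: outside that allowance; without the median added the miss is 2.6 kcal/mol; this step is one of the 52 steps counted.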